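Look at what sits on the reacting atoms in this reaction: `FC(F)(F)[CH2:9]/[C:11](Cl)=[CH:2]\[CH:8]=[CH:4]/[CH:3]=[CH2:5]>>FC(F)(F)\[CH:9]=[C:11](Cl)/[CH:2]=[CH:8]\[CH:4]=[CH:3]/[CH3:5]`. As drawn, from left to right, this step is a [1,7]-sigmatropic hydrogen shift. What does C9 carry in the reactant? It is a saturated carbon with two hydrogens, one of them H9, and it is bonded to the trifluoromethyl group and to C11. C11, its neighbour in the chain, bears the chlorine. And the other end of the chain? C5 is a terminal methylene carbon, doubly bonded to C3 and bearing two hydrogens. Between these ends you have a conjugated triene: C11 is doubly bonded to C2, C8 is doubly bonded to C4, and C3 is doubly bonded to C5, with C2-C8 and C4-C3 as the single bonds that link them. C2, C8, C4 and C3 each bear one hydrogen. The chain from C9 to C5 has seven carbons.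

Which bonds change? One bond breaks and one forms: H9-C9 breaks, and H9-C5 forms. Each carbon-carbon bond of the chain changes its order as well. C9-C11 rises to a double bond. C11-C2 drops to a single bond. C2-C8 rises to a double bond. C8-C4 drops to a single bond. C4-C3 rises to a double bond. C3-C5 drops to a single bond.

What is new in the product? C5 is now a methyl carbon, with the former H9 as its third hydrogen, and C9 bears one hydrogen beside the trifluoromethyl group. The triene now runs from C9 to C3, with the chlorine on C11.

Both barriers count from the reactant at its lowest located minimum, at B3LYP-D3(BJ)/def2-SVP in the gas phase, with geometries and harmonic frequencies of that level; in this class one molecule passes through the saddle point. Zero-point energy is what a molecule's vibrations keep at absolute zero; a barrier takes in its change from starting point to saddle point. In electronic energy 26.9 kcal/mol, with zero-point energy 24.0 kcal/mol: this reaction's correction comes to -2.9 kcal/mol. Over 333 counted reactions of the class: a median of -2.6 kcal/mol, -3.0 kcal/mol to -2.2 kcal/mol for four in five. What to try on a further reaction of the class: take off 2.6 kcal/mol, allow a margin of 0.4 kcal/mol; at least four cases in five stayed inside that. What the median correction gives here, 24.3 kcal/mol, misses the computed 24.0 kcal/mol by 0.3 kcal/mol: inside the margin.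

How often such an estimate holds was counted on some computed cases of the class; for further cases it may hold less often.

With the geometries unchanged, a better level, ωB97M-V/def2-TZVP, gives this step an electronic barrier of 34.4 kcal/mol.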